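`n1c(oc2c1cc([C:8](=[O:4])[N:2]1[CH2:5][CH2:9][CH:7]([CH2:6][CH2:1]1)[C@@H:3](C(NCc1cc(C)ccc1)=O)C)cc2)-c1ccccc1`

The ring that moves runs C9-C5-N2-C1-C6-C7 and closes from C7 back onto C9. We put the whole molecule on the board: `n1c(oc2c1cc([C:8](=[O:4])[N:2]1[CH2:5][CH2:9][CH:7]([CH2:6][CH2:1]1)[C@@H:3](C(NCc1cc(C)ccc1)=O)C)cc2)-c1ccccc1`. No bond forms or breaks: this is a piperidine ring leaving its chair. N2 and C7 face each other across the ring, and each carries a substituent we care about. N2 is bonded to the carbonyl carbon C8, with O4 on it, and C8 leads out to a benzoxazole bearing a phenyl group. C7 holds C3, a carbon with a methyl group and another carbonyl, an amide whose nitrogen runs through a methylene to a benzene ring with its own methyl group. C1, C5, C6 and C9 are plain methylene carbons. Behind coordinates and energies stands OrbMol v2, which is a neural network potential.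

The drawing gives us atoms and bonds, and it leaves several things open. Where does the C3 branch sit on C7 at the start? What shape does the ring fold into? Does N2 stay pyramidal on the way, or go flat? Does the amide at N2-C8 twist as the ring moves? How far does the puckering travel? What is the barrier, and where does the final form lie?

We take the shape first, point by point. In the chair, C3 on C7 is equatorial. A chair stands at the start and a boat-like form at the end. At the transition state the sum of the three bond angles at N2 comes to 359°; it is about 355° in the chair and about 360° in the boat-like form. The departure from flat about N2-C8 is about 20° in the transition state. The ring's puckering amplitude moves from 0.58 Å through 0.56 Å in the transition structure to 0.76 Å.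

With the shape on the board, we turn to the energies. Energies are gas-phase electronic energy, measured from the starting form, where nothing else is named. We write down a barrier of 8.6 kcal/mol in electronic energy for the climb out of the chair. The barrier belongs to a single initial conformer. Beside it we write 8.9 kcal/mol as the free energy of activation at 298 K (Grimme's treatment of low modes). The potential imitates ωB97M-V with def2-TZVPD. Counted from the start, the final form is 2.2 kcal/mol higher in electronic energy. We also mark a return barrier of 6.4 kcal/mol in electronic energy. The free energy of the step at 298 K comes to 2.2 kcal/mol. Other ways out of this chair, and the other chair, were not computed.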